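The forecaster's first thought was that the boron atom should be the key actor. The step in question is `C[B:3](c1ccc(F)cc1)[CH2:2][C:9]#[N:8]>>C[B:3](c1ccc(F)cc1)[N:8]=[C:9]=[CH2:2]`. The step drawn here, read from left to right, is a 1,3 shift of boron from carbon to nitrogen in alpha-boryl nitriles.

What can be read off the drawing before anything is computed? On the left, B3 carries a methyl group, a fluorophenyl ring and C2. C2 is a methylene carbon joined to C9, and C9 is the carbon of the cyano group that ends in N8. On the right, B3 keeps the methyl group and the ring, but its third bond goes to N8, and the chain from N8 through C9 to C2 is cumulated, with a methylene end at C2. So B3-N8 forms and B3-C2 breaks. C2-C9 rises to a double bond, and C9-N8 is drawn triple on the left and double on the right.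

How might the atoms get there? The forecaster pictured the nitrogen lone pair swinging toward the empty p orbital on boron while B3-C2 loosened. That empty orbital was thought to be a good acceptor, and the forecaster reasoned that it would strongly assist the forming bond. The forecaster assumed that bond making and bond breaking would be tightly coupled at the one boron centre. It argued that the cyclic geometry would demand bending at the nitrile carbon. From these two points the forecaster inferred a height for the barrier. It expected B3-C2 to be stretched beyond its normal length at the transition state, and it expected B3-N8 to be partly formed there. The forecaster judged the arrangement roughly symmetric and the transition state central.

Each of these claims needs a number of its own. Is there one barrier to ask about at all? The path has a single stage. How high is it, then? Any height needs a stated convention: unless the sentence names something else, read every energy as electronic energy with zero-point energy at ωB97M-V/def2-TZVP on geometries from B3LYP-D3(BJ)/def2-SVP in the gas phase and every barrier as measured from the minimum at the reactant end of the path. The calculation finds a barrier of 26.5 kcal/mol above the minimum at the reactant end of the path, in electronic energy with zero-point energy at ωB97M-V/def2-TZVP//B3LYP-D3(BJ)/def2-SVP in the gas phase. The blind forecast of 29.0 kcal/mol for the barrier in electronic energy with zero-point energy above the minimum at the reactant end of the path at ωB97M-V/def2-TZVP//B3LYP-D3(BJ)/def2-SVP in the gas phase turned out 2.5 kcal/mol too high. What does the step pay or earn overall? Its balance comes out as a -0.8 kcal/mol reaction energy between the minima at the two ends of the path, in electronic energy with zero-point energy at ωB97M-V/def2-TZVP//B3LYP-D3(BJ)/def2-SVP in the gas phase.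

Which distances speak to the saddle point? The bond from boron to carbon starts out with B3-C2 measuring 1.61 Å at the reactant end of the path, and the optimised structure has B3-C2 measuring 2.05 Å at the transition state. The forecast of 1.95 Å for B3-C2 turned out 0.10 Å too short, which counts as a hit. For the bond from boron to nitrogen, the path ends with B3-N8 measuring 1.41 Å at the product end of the path and passes through B3-N8 measuring 1.72 Å at the transition state. The forecast of 1.80 Å for B3-N8 turned out 0.08 Å too long, which counts as a hit.

What motion crosses the saddle point? Its signature is a single imaginary frequency of 294i cm-1. How is that motion divided between the two bonds? B3-C2 makes up 77% of the stretching of the two forming and breaking bonds in the imaginary mode, and B3-N8 makes up 23% of the stretching of the two forming and breaking bonds in the imaginary mode.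

Distances and a mode still leave open how much of each bond change has happened. Throughout what comes now, the charges are IAO charges and the bond orders are of Wiberg's kind, in the IAO basis, at B3LYP-D3(BJ)/def2-SVP. Do the charges on the reacting atoms move? The calculation pairs B3 with a charge of 0.32 e at the reactant end of the path with B3 with a charge of 0.31 e at the transition state. For the methylene carbon the pair is C2 with a charge of -0.41 e at the reactant end of the path and C2 with a charge of -0.36 e at the transition state. At the far end of the chain stands N8 with a charge of -0.25 e at the reactant end of the path, and beside it N8 with a charge of -0.25 e at the transition state.

What of the bonds themselves? The saddle point holds a B3-N8 bond order of 0.58 and a B3-C2 bond order of 0.44. Along the chain to nitrogen it holds a C2-C9 bond order of 1.37 and a C9-N8 bond order of 2.21. Counted against the two ends of the path, B3-N8 stands at 46% of its change in bond order, and B3-C2 stands at 59% of its change in bond order. One figure remains for the pair: on average the two forming and breaking bonds stand at 53% of their change in bond order. Where does that leave the transition state on the path? The blind forecast that the transition state would be central holds: the saddle point is central.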